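In `C/[N:8]=[C:6](\C)[O:2][c:3]1cccc(C(=O)C(F)(F)F)c1>>C[N:8]([C:6](C)=[O:2])[c:3]1cccc(C(=O)C(F)(F)F)c1`, the bond to be made is C3-N8 and the bond to be broken is C3-O2. As drawn, from left to right, this step is a Chapman rearrangement. The starting molecule is an aryl imidate. Its imidate carbon, C6, carries a methyl group, a double bond to N8 and a single bond to O2. N8 carries a methyl group of its own, and O2 links C6 to C3, a carbon of the benzene ring. Read as a chain, the labelled atoms run C3, O2, C6, N8, with C3 and N8 at the two ends and O2 and C6 between them. C3 bears no hydrogen, and its two neighbours in the ring each bear one. The ring has one further substituent, meta to the oxygen: a ketone carbonyl whose carbon also bears a trifluoromethyl group. That ketone and its trifluoromethyl group carry no labels and stand unchanged on both sides of the arrow, as do the two methyl groups. No atom in either structure has a formal charge, and the two structures are isomers, with no atom gained or lost. Two further bonds change their order along the chain. O2-C6 rises to a double bond, and C6-N8 drops to a single bond. The product is a tertiary amide. N8 now bears three carbons: its methyl group, the carbonyl carbon C6 and the ring carbon C3. O2 is now the carbonyl oxygen, bonded to C6 alone. B3LYP-D3(BJ)/def2-SVP, gas phase, for energies, geometries and harmonic frequencies alike; in this class one molecule passes through the saddle point, and both barriers count from the reactant at its lowest located minimum. The energy that vibrations keep at absolute zero, the zero-point energy, differs between starting point and saddle point: that difference is added. This reaction's barrier: 38.9 kcal/mol in electronic energy, 37.5 kcal/mol with zero-point energy; the correction is -1.4 kcal/mol. In the 127 reactions counted for this class the median correction is -1.7 kcal/mol, four in five from -1.9 kcal/mol to -1.4 kcal/mol. Among these reactions a correction of -1.7 kcal/mol brought the electronic barrier to the one with zero-point energy, within a margin of 0.3 kcal/mol, in at least four cases in five. For this reaction the median correction gives 37.2 kcal/mol, the computed barrier 37.5 kcal/mol: a gap of 0.3 kcal/mol, inside the margin.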